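Start with the groups, and read them off the labelled reaction: `CC/[CH:2]=[CH:7]/[C:8](C)=[CH2:9].O=C[CH:4]=[CH2:1]>>CC[C@H:2]1[CH:7]=[C:8](C)[CH2:9][C@@H:4](C=O)[CH2:1]1`. In the first molecule, C2 carries an ethyl group, and C7 next to it carries only hydrogen. C8 carries a methyl group, and C9 is a methylene end. In the second molecule, C4 carries the formyl group and C1 is a methylene end. What has to change? C9-C4 and C2-C1 are new bonds, and the drawn product has a six-membered ring running through C2, C7, C8, C9, C4 and C1. C8-C7 rises to a double bond, while C9-C8, C7-C2 and C4-C1 each drop to a single bond. The ethyl, methyl and formyl groups stay on their atoms. The step drawn here, read from left to right, is a Diels-Alder reaction.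

At the saddle point, the reacting atoms form a ring of six atoms, and the transition state is endo, with the formyl group s-cis to the reacting C4-C1 double bond. So what is open? You want to know how high the barrier is, what the reaction energy is, and how far each number differs from level to level.

You have one set of geometries: the saddle point and the minima on both sides were optimised at B3LYP-D3(BJ)/def2-SVP. Every other level you meet in this case is a single point on those geometries. The level is B3LYP-D3(BJ)/def2-SVP in the gas phase, the energies are given in electronic energy and a barrier is counted from the separated molecules, unless something else is named.

What does the geometry's own level say about the barrier? The calculation gives a 9.1 kcal/mol barrier at B3LYP-D3(BJ)/def2-SVP in the gas phase, in electronic energy, above the separated molecules. And the reaction as a whole? Here you have a reaction energy of -43.3 kcal/mol at B3LYP-D3(BJ)/def2-SVP in the gas phase, in electronic energy, between the separate, relaxed molecules of the two sides.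

Now keep the geometries and take B3LYP/6-31G(d). What becomes of the barrier? This single point yields an 18.9 kcal/mol barrier at B3LYP/6-31G(d)//B3LYP-D3(BJ)/def2-SVP in the gas phase, in electronic energy, above the separated molecules. For the reaction, it yields a reaction energy of -35.5 kcal/mol at B3LYP/6-31G(d)//B3LYP-D3(BJ)/def2-SVP in the gas phase, in electronic energy, between the separate, relaxed molecules of the two sides. And the shift? Set against B3LYP-D3(BJ)/def2-SVP, B3LYP/6-31G(d)//B3LYP-D3(BJ)/def2-SVP raises the barrier, counted from the separated molecules, by 9.8 kcal/mol; both barriers are in electronic energy in the gas phase.

Last, stay on the same structures once more. What is the barrier now? You read a 16.4 kcal/mol barrier at ωB97M-V/def2-TZVP//B3LYP-D3(BJ)/def2-SVP in the gas phase, in electronic energy, above the separated molecules. The two sides of the reaction are separated by a reaction energy of -44.7 kcal/mol at ωB97M-V/def2-TZVP//B3LYP-D3(BJ)/def2-SVP in the gas phase, in electronic energy, between the separate, relaxed molecules of the two sides. What is the shift this time? Set against B3LYP-D3(BJ)/def2-SVP, ωB97M-V/def2-TZVP//B3LYP-D3(BJ)/def2-SVP raises the barrier, counted from the separated molecules, by 7.3 kcal/mol; both barriers are in electronic energy in the gas phase.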